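Start with the groups, read off `Fc1ccccc1[C:8]#[N+:1][S-:2]` and `OC[C:5]#[CH:3]`. C8 carries a phenyl ring with a fluorine on the ortho carbon, counted from the ring carbon bonded to C8. That aryl group is the one substituent on the three-atom chain C8, N1, S2. C8 is triple-bonded to N1, N1 bears a formal plus charge, and S2 at the other end bears a formal minus charge and has nothing else on it. The partner is propargyl alcohol, with a triple bond between C5 and C3. C5 carries a hydroxymethyl group, so the hydroxyl oxygen stands two bonds away from C5. C3 is the terminal carbon and carries a hydrogen.

The whole change as drawn: `Fc1ccccc1[C:8]#[N+:1][S-:2].OC[C:5]#[CH:3]>>OC[c:5]1[c:8](-c2ccccc2F)[n:1][s:2][cH:3]1`. Each end of the chain attaches to one end of the triple bond. C8-C5 forms between the aryl-bearing carbon and the hydroxymethyl-bearing carbon, and S2-C3 forms between the sulfur and the terminal carbon. C8-N1 and C5-C3, both triple in the reactants, lose bond order and end up as ring bonds. The nitrogen-sulfur link stays in place, and the two formal charges are gone in the product.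

That product is `OC[c:5]1[c:8](-c2ccccc2F)[n:1][s:2][cH:3]1`, a neutral isothiazole: a five-membered ring of one sulfur, one nitrogen and three carbons. Going round the ring gives S2, N1, C8, C5, C3 and back to S2. The fluorinated aryl group stays on C8, next to N1. The hydroxymethyl group stays on C5, between C8 and C3, so the two groups end up on neighbouring ring carbons. The hydrogen stays on C3, next to S2.

As drawn, this reaction is a 1,3-dipolar cycloaddition of a nitrile sulfide to an alkyne; a card of that class is counted over 59 such reactions that we have computed ourselves, each with a path that joins its two ends; all of them are computed here along the path that bonds the substituted carbon of the alkyne to the carbon end of the dipole, and vary in the group on the nitrile sulfide's carbon and in the group on the triple bond; the same holds of this reaction, which is not one of them. The level is ωB97M-V/def2-TZVP//B3LYP-D3(BJ)/def2-SVP in the gas phase, the energies are electronic, and a barrier counts from the separated molecules. The card's barriers have a median of 6.8 kcal/mol, which is the card's estimate for this reaction; eight of ten lie between 5.0 kcal/mol and 13.3 kcal/mol. With each member left out in turn, the median of the others misses its barrier by 3.2 kcal/mol on the mean and comes within two kcal/mol for 37% of them. Computed for this reaction itself, the barrier is 10.2 kcal/mol. Against the card's middle eight tenths this barrier lies inside the span. At 3.4 kcal/mol too low, the estimate's miss is about as large as the card's mean error of 3.2 kcal/mol. At the saddle point, for C8-C5 the card's middle eight tenths run from 2.31 Å to 2.45 Å; the median of all, 2.40 Å, is the estimate; the calculated length, 2.33 Å, lies 0.07 Å from it; for S2-C3 the card's middle eight tenths run from 2.55 Å to 2.75 Å; the median of all, 2.65 Å, is the estimate; the calculated length, 2.66 Å, lies 0.01 Å from it. Of the two forming bonds, estimate and calculation have the same one as the longer: S2-C3. Judged by how far the bond changes have come, the transition state is early.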